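Question: starting from the ring drawn below, which bonds break in this step, where does its transition state lie, and how high is its barrier?

Answer: the reactant end holds one molecule, `C[c:3]1[n:4][n:5](-c2ccc(Cl)cc2)[c:9](=O)[o:1]1`, a five-membered ring. Going round the ring from O1, the atoms are O1, C3, N4, N5 and C9, and C9 is bonded back to O1. C3 carries the methyl group, N5 carries the chlorophenyl group, and C9 carries a carbonyl oxygen outside the ring. All five ring bonds are present in this structure. The reaction as drawn is `C[c:3]1[n:4][n:5](-c2ccc(Cl)cc2)[c:9](=O)[o:1]1>>C[C:3]#[N+:4][N-:5]c1ccc(Cl)cc1.O=[C:9]=[O:1]`. The step drawn here, read from left to right, is a loss of carbon dioxide from a 1,3,4-oxadiazol-2(3H)-one to a nitrile imine.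

Reading the two sides against each other, two bonds of the ring break: C3-O1 and N5-C9. The three ring atoms C3, N4 and N5 remain joined as a chain in `C[C:3]#[N+:4][N-:5]c1ccc(Cl)cc1`, with the methyl group on C3, the chlorophenyl group on N5, a triple bond drawn between C3 and N4, a formal positive charge on N4 and a formal negative charge on N5. The other two ring atoms, C9 and O1, leave with the carbonyl oxygen as `O=[C:9]=[O:1]`. In that molecule C9-O1 rises to a double bond. The drawing shows two breaks and no new link between atoms that were apart.

What remains open is how the energy runs along the path and where on it the transition state stands. To follow this, barriers are counted from the minimum at the reactant end of the path; unless something else is named they are given in electronic energy, in the gas phase, at B3LYP-D3(BJ)/def2-SVP. Likewise, bond orders are Wiberg bond orders in the IAO basis and charges are IAO charges. The path has a single stage.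

Look at O1 on C3 and at C9 on N5: 1% into the stretch of the path in which the bonds change, the electronic energy at B3LYP-D3(BJ)/def2-SVP in the gas phase stands at 8.2 kcal/mol above the minimum at the reactant end of the path; C3-O1 is 1.48 Å long (bond order 0.97), N5-C9 is 1.41 Å long (1.08).

Where does the transition state for breaking C3-O1 and N5-C9 lie? The transition state lies at 55% of the stretch of the path in which the bonds change. How far have the bond changes come at the transition state? Judged by how far the bond changes have come at the transition state, 70% on average (under 40% early, over 60% late), the transition state is late; the per cent of the stretch says where it lies on the way, which is another measure. The atoms to look at there are again O1 on C3 and C9 on N5: 55% into the stretch of the path in which the bonds change, the electronic energy at B3LYP-D3(BJ)/def2-SVP in the gas phase stands at 54.1 kcal/mol above the minimum at the reactant end of the path; C3-O1 is 2.29 Å long (bond order 0.15), N5-C9 is 1.77 Å long (0.53). The point at 55% of that stretch is not the path's end: its energy stands 16.2 kcal/mol above the minimum at the product end of the path. The step has a reaction energy of 37.9 kcal/mol in electronic energy between the minima at the two ends of the path at B3LYP-D3(BJ)/def2-SVP in the gas phase.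

How high is the barrier of the step? The calculation gives a 54.1 kcal/mol barrier in electronic energy above the minimum at the reactant end of the path at B3LYP-D3(BJ)/def2-SVP in the gas phase. Beside it stands a 59.8 kcal/mol barrier in electronic energy above the minimum at the reactant end of the path at ωB97M-V/def2-TZVP//B3LYP-D3(BJ)/def2-SVP in the gas phase.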